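The forecaster saw two drawn molecules, the drawn product, the list of bonds that change and the shape of the approach, exo and s-cis. It saw no geometry, no energy and no electron count from any calculation. The reaction is `[CH2:3]=[O+:1][O-:4].O=C[C:2](Cl)=[CH2:5]>>O=C[C@:2]1(Cl)[O:4][O:1][CH2:3][CH2:5]1`, and partner A is `[CH2:3]=[O+:1][O-:4]`, which bears O1, C3 and O4, and partner B is `[CH2:5]=[C:2](Cl)C=O`, which bears C2 and C5. As drawn, C3-C5 forms and O4-C2 forms, so a five-membered ring with two adjacent oxygen atoms closes. In the same drawing C3-O1 drops to a single bond and C5-C2 drops to a single bond. C2 carries a chlorine atom and a formyl group, whereas C5 is a terminal methylene carbon.

From these structures the forecaster reasoned that partner A is a very reactive three-atom component. It expected the barrier to be low for that reason, and it expected both forming bonds to be still long at the saddle point. The forecaster thought that C3 would pair readily with the open methylene carbon C5. That contact was therefore expected to be the tighter of the two. The forecaster argued that the substituents on C2 would make the approach of O4 harder, and it guessed a longer separation there. For the barrier it assumed that organising two molecules out of their complex would carry a cost in free energy. The forecaster concluded that long forming bonds and undistorted partners should go with an early transition state.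

The optimised saddle point is characterised by a single imaginary frequency of 187i cm-1. Along the carbon-carbon contact the calculation finds a C3-C5 distance of 2.39 Å at the transition state, to be set beside a C3-C5 distance of 1.53 Å at the product end of the path. On this distance, the blind forecast of 2.22 Å for C3-C5 at the transition state was 0.17 Å too short. The carbon-oxygen contact shows an O4-C2 distance of 2.53 Å, to be read against an O4-C2 distance of 1.39 Å at the product end of the path. The blind forecast of 2.50 Å for O4-C2 at the transition state was 0.03 Å too short, which counts as a hit.

How far the electrons have moved is a separate question from the distances. A convention is needed here: by bond order is meant the Wiberg bond order in the IAO basis, by charge the IAO charge, at B3LYP-D3(BJ)/def2-SVP. For the two new contacts, the bond order of O4-C2 at the transition state, 0.12, is smaller than that of C3-C5, 0.22. The other two bonds that change appear as C3-O1 with a bond order of 1.45 at the transition state and C5-C2 with a bond order of 1.65. Expressed as progress, the two forming bonds have made 14% of their change in bond order on average. As to where the saddle point lies on the path, the blind forecast that the transition state would be early holds: the saddle point is early.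

The energies come next, and their convention is fixed once: the level is ωB97M-V/def2-TZVP//B3LYP-D3(BJ)/def2-SVP in the gas phase and the energies are given in free energy (harmonic, 1 atm), unless something else is named; a barrier is counted from the complex of the two partners. A decomposition of the electronic energy is available, in which the 2.9 kcal/mol of electronic energy to distort partner A, the 2.0 kcal/mol of electronic energy to distort partner B and the electronic interaction energy of -13.7 kcal/mol between them add up to the barrier of -8.8 kcal/mol in electronic energy above the separated molecules at B3LYP-D3(BJ)/def2-SVP in the gas phase. Across the whole path the computed structures yield a reaction energy in free energy (harmonic, 1 atm) between the minima at the two ends of the path at ωB97M-V/def2-TZVP//B3LYP-D3(BJ)/def2-SVP in the gas phase that comes to -58.4 kcal/mol. The climb from the complex to the saddle point is a barrier in free energy (harmonic, 1 atm) above the complex of the two partners at ωB97M-V/def2-TZVP//B3LYP-D3(BJ)/def2-SVP in the gas phase that comes to 3.6 kcal/mol. Regarding that quantity, the blind forecast of 12.0 kcal/mol for the barrier in free energy (harmonic, 1 atm) above the complex of the two partners at ωB97M-V/def2-TZVP//B3LYP-D3(BJ)/def2-SVP in the gas phase was 8.4 kcal/mol too high.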